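How high is the barrier when acetic acid adds across a carbon-nitrogen double bond, and how much does that depend on the kind of calculation?

Let us begin with the drawing, `C[C:8](O)=[O:9].N/[N:2]=[CH:7]/N>>C[C:8]1(O)[O:9][CH:7](N)[N:2]1N`, and with the groups at the reacting atoms. C8 carries a methyl group and a hydroxyl group beside its double bond to O9, while C7 carries an amino group and one hydrogen beside its double bond to N2, and N2 carries a second amino group. A carbon-nitrogen bond forms, a carbon-oxygen bond forms, a carbon-nitrogen double bond becomes a single bond and a carbon-oxygen double bond becomes a single bond: this pattern the step shares with the other members of its class, steps that start from two molecules, all from a public data set, all recomputed alike. Membership goes by the changing bonds and by which of them share an atom, not by what else the molecules bear; the largest member has 9 non-hydrogen atoms.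

Now to this step itself. One molecule is acetic acid, `C[C:8](=[O:9])O`, and the other, `N/[CH:7]=[N:2]/N`, is an open chain of four heavy atoms. The new bond C8-N2 forms between the carbonyl carbon and the imine nitrogen, and the new bond O9-C7 forms between the carbonyl oxygen and the imine carbon. C8-O9 drops to a single bond, and C7-N2 drops to a single bond. At the saddle point the reacting atoms form a ring of four atoms. The product, `C[C:8]1(O)[O:9][CH:7](N)[N:2]1N`, is new in its four-membered ring, where C8 bears the methyl and hydroxyl groups, C7 the amino group and the hydrogen, and N2 its amino group.

On geometries from B3LYP-D3(BJ)/def2-SVP throughout: electronic energies in the gas phase, with barriers from the separated molecules. At B3LYP/def2-SVP this step's barrier is 41.0 kcal/mol, at B3LYP-D3(BJ)/def2-SVP 35.3 kcal/mol: a move by -5.7 kcal/mol. Eight of ten of the 88 steps of its class computed alike show a move between -5.9 kcal/mol and -3.9 kcal/mol, with a median of -4.7 kcal/mol: this step lies inside that span. An estimate for a next step of the class computed alike: its barrier at B3LYP/def2-SVP and the class's median on top, 1.2 kcal/mol either way, for the barrier at B3LYP-D3(BJ)/def2-SVP; eight of ten or more of the counted steps bear that out. If nothing is added, this step's barrier at B3LYP/def2-SVP is 5.7 kcal/mol off the one at B3LYP-D3(BJ)/def2-SVP; the class's median added gives a sum of 36.3 kcal/mol, 1.0 kcal/mol away: within the allowance. This step is itself among the 88 steps counted.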